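This case begins with what a forecaster had in hand: the structures, the bonds that change, the level, the medium and the questions put to it. It had no number of the calculation, so no energy, no length and no bond order entered its reasoning. The reaction as drawn is `N#C[C:9]1=[C:1](C2CC2)[C@H:3]2O[C@@H:6]1[CH:2]=[CH:5]2>>N#C[C:9]#[C:1]C1CC1.o1[cH:3][cH:5][cH:2][cH:6]1`. As drawn, from left to right, this step is a retro-Diels-Alder loss of an alkyne from a 7-oxanorbornadiene to a furan.

In the reactant an oxygen atom bridges C3 and C6. C3 is joined to C1, which carries the cyclopropyl group, and C6 is joined to C9, which carries the cyano group. C1 and C9 are linked by a drawn double bond, and another drawn double bond links C2 and C5. Two bonds break, C3-C1 and C6-C9. C9-C1 ends as the triple bond of the alkyne `N#CC#CC1CC1`. The oxygen bridge stays in place and ends in the furan `[cH:2]1[cH:5][cH:3]o[cH:6]1`, where C3-C5 and C2-C6 are drawn double and C5-C2 is drawn single.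

Three questions stood open from these drawings alone: how high the barrier would be, how long the two breaking bonds would be at the transition state, and what the transition state would look like. The forecaster reasoned that breaking two carbon-carbon single bonds in concert would have to be paid for up front, and that the gain from the furan ring would arrive only once both bonds were gone. The forecaster judged the height of the barrier from that cost.

On the lengths, it reasoned that the two bonds would be inequivalent. The forecaster argued that electrons from the breaking bonds would flow toward C9, because the cyano group should help that carbon hold negative charge. It thought that the cyclopropyl group on C1 could support developing positive character. C6-C9 was therefore expected to stretch furthest at the transition state, and C3-C1 was expected to stay appreciably shorter. The forecaster pictured both bonds as stretched well beyond a single bond and still short of severed. It concluded that the transition state should be central.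

The calculation takes these questions in turn, beginning with the energy. Unless something else is named, an energy here is an enthalpy at ωB97M-V/def2-TZVP on geometries from B3LYP-D3(BJ)/def2-SVP in the gas phase, and a barrier is counted from the minimum at the reactant end of the path. The medium enters as a check. Going from the gas phase to the SMD (solvation model based on density) continuum model of acetonitrile at B3LYP-D3(BJ)/def2-SVP, in electronic energy, moves the barrier, counted from the reactant at its lowest located minimum, by 0.3 kcal/mol, which counts as about the same. The choice of method is the next matter. With the saddle point and the minima on both sides kept as optimised at B3LYP-D3(BJ)/def2-SVP, the barrier in enthalpy above the minimum at the reactant end of the path in the gas phase comes to 30.6 kcal/mol at B3LYP-D3(BJ)/def2-SVP, 31.6 kcal/mol at B3LYP-D3(BJ)/6-31G(d), 29.1 kcal/mol at B3LYP-D3(BJ)/def2-TZVP, 35.3 kcal/mol at M06-2X/6-31G(d) and 37.8 kcal/mol at ωB97M-V/def2-TZVP. The blind forecast of 31.0 kcal/mol for the barrier in enthalpy above the minimum at the reactant end of the path at ωB97M-V/def2-TZVP//B3LYP-D3(BJ)/def2-SVP in the gas phase came out 6.8 kcal/mol too low. The step as a whole carries an 11.9 kcal/mol reaction energy in enthalpy between the minima at the two ends of the path at ωB97M-V/def2-TZVP//B3LYP-D3(BJ)/def2-SVP in the gas phase.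

The geometry comes next, starting from the bicycle itself. The reactant has C3-C1 measuring 1.56 Å at the reactant end of the path and C6-C9 measuring 1.56 Å. At the saddle point the calculation has C3-C1 measuring 2.02 Å at the transition state. The forecast of 2.15 Å for C3-C1 came out 0.13 Å too long, which counts as a hit. Its partner bond shows C6-C9 measuring 2.29 Å. The forecast of 2.30 Å for C6-C9 came out 0.01 Å too long, which counts as a hit.

The electronic side of the same structure remains to be described. The charges are IAO charges and the bond orders are of Wiberg's kind, in the IAO basis, at B3LYP-D3(BJ)/def2-SVP. The two breaking bonds retain a C3-C1 bond order of 0.46 at the transition state and a C6-C9 bond order of 0.31. Inside the ring that becomes the furan, the computed values are a C3-C5 bond order of 1.27, a C2-C6 bond order of 1.33 and a C5-C2 bond order of 1.55. The emerging alkyne shows a C9-C1 bond order of 2.17.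

What remains is the look of the transition state. The path has a single stage. C3-C1 has made 52% of its change in bond order at the transition state, and C6-C9 has made 67% of its change in bond order. At the transition state, C6-C9 is further along than C3-C1. The calculation assigns a synchronicity of 0.87 at the transition state. On average the two breaking bonds stand at 60% of their change in bond order at the transition state. The blind forecast that the transition state would be central holds: this is a central transition state.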